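Start with the rings of `C[C@@]1(c2c(F)cc[c:4]([NH:2][C:7]([c:5]3ccc(Cl)c[n:6]3)=[O:8])[cH:1]2)Cn2c(C#N)cnc2C(N)=N1`, compound P, and your question of which amide resists the turn gets its answer at the end. A fluorobenzene ring is joined by a single bond to a ring carbon that carries a methyl group, and that carbon's ring is fused to an imidazole ring bearing a cyano group. The benzene ring also holds C4, which carries N2. From N2 the chain goes to C7, and C7 bears the oxygen O8 and joins C5 of a chloropyridine ring, where N6 stands next to C5.

Now the rings of `C[C@H]([O:9]c1cccc(Cl)c1Cl)[C:10](=[O:13])[NH:14][c:12]1ccc2nc(-c3ccncc3)oc2c1`, compound Q. A pyridine ring sits on the oxazole carbon of a benzoxazole, between that ring's nitrogen and oxygen, and the benzene part of the benzoxazole holds C12, which carries N14. N14 joins C10, which bears the oxygen O13 and an open-chain carbon with a methyl group and O9. O9 leads on to a dichlorophenyl ring.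

In each the step is a rotation about the carbon-nitrogen bond of an N-aryl amide. The two moving parts are alike in outline: a nitrogen holding a hydrogen and an aromatic carbon, bonded to a carbon that holds an oxygen. They differ on the carbonyl side, where C7 joins a pyridine ring and C10 joins an open-chain carbon. OrbMol v2, a neural network potential, gave the structures and energies. Everything below comes from following that turn on each drawing.

Take compound P. C4 and H2 of compound P trade places: C4 is on the side of O8 in the form it leaves, H2 in the form it reaches. In the form it leaves the torsion angle O8-C7-N2-H2 of compound P is about 180°, at the transition state 69°, in the form it reaches about 5°, and the torsion angle O8-C7-N2-C4 of compound P is about 0° in the form it leaves, -62° at the transition state and about -165° in the form it reaches. At the transition state both groups on N2 of compound P lean toward O8, one on each face of the carbonyl plane. C7-N2 of compound P moves from 1.35 Å through 1.43 Å at the transition state to 1.36 Å, while C7-C5 of compound P moves from 1.51 Å through 1.50 Å at the transition state to 1.51 Å. C7-O8 of compound P reads 1.20 Å at the transition state, against 1.22 Å in the form it leaves and 1.22 Å in the form it reaches. The angle sum at N2 of compound P goes from 360° in the form it leaves to about 340° at the transition state and to 359° in the form it reaches. The contact H2···N6 of compound P goes from 2.1 Å in the form it leaves to 3.4 Å at the transition state and to 3.8 Å in the form it reaches. A turn about C4-N2 of compound P comes with the motion, and in the form it leaves the twist about C4-N2 (zero when flat) of compound P is about 0°, at the transition state about 35°, in the form it reaches about 45°.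

Compound Q reads the same way. In the form it leaves C12 of compound Q stands on the side of O13, and in the form it reaches H14 does. C10-N14 of compound Q moves from 1.36 Å through 1.43 Å at the transition state to 1.36 Å. The distance H14···O9 of compound Q is 2.2 Å in the form it leaves, 3.3 Å at the transition state and 3.9 Å in the form it reaches. A turn about N14-C12 of compound Q comes with the motion.

Now the energies. Gas-phase electronic energy is meant, and barriers count from the starting form. Following each turn gives a 22.2 kcal/mol barrier for compound P and a saddle point 16.5 kcal/mol above the start for compound Q. Each barrier comes from one starting conformer only. The second minimum of compound P sits 7.4 kcal/mol above the first, which leaves a return barrier of compound P of 14.8 kcal/mol. The second minimum of compound Q sits 2.0 kcal/mol above the first. Compound P has the higher barrier, 5.7 kcal/mol above that of compound Q. Go back to the drawings and set the neighbours side by side: N6 lies in a ring joined to C7, while O9 hangs on the chain beside C10, and the frames beyond C4 and C12 share little. More than the nearest groups differs from molecule to molecule. Keep the path in mind as a drawing of its own, each molecule traced from its start to its end. In each molecule one way over the top was computed, and more may exist. Both paths come from one and the same calculation. The potential copies ωB97M-V/def2-TZVPD.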